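The ring of six reacting atoms at the saddle point of `COC[C:8](=[CH2:5])[CH2:9][B-:6](F)(F)[N+:3](C)=[CH2:4]>>COC[C:8]([CH2:5][CH2:4][N:3](C)[B:6](F)F)=[CH2:9]` runs through C4, N3, B6, C9, C8 and C5, and its shape is a chair. As drawn, from left to right, this step is a transfer of the allyl group from boron to the imine carbon within the adduct of an allylborane with an imine, over a ring of six, giving an aminoborane. In the reactant `[CH2:5]=[C:8](COC)[CH2:9][B-:6](F)(F)[N+:3](=[CH2:4])C`, B6 carries the formal negative charge and bears two fluorine atoms, the methylene carbon C9 and N3. N3 carries the formal positive charge, bears a methyl group and is joined by a double bond to the methylene end C4. C9 is joined to C8, and C8 bears a methoxymethyl group and a double bond to the methylene end C5. Between these atoms, C5-C4 forms and C9-B6 breaks. N3-C4 drops to a single bond, C5-C8 drops to a single bond, and C8-C9 rises to a double bond. The product `[CH2:9]=[C:8]([CH2:5][CH2:4][N:3](C)[B:6](F)F)COC` carries no formal charge: C4 now bears C5 as a new carbon neighbour, C9 is the new methylene end on C8, and B6 has three neighbours, N3 and two fluorine atoms. One level throughout, B3LYP-D3(BJ)/def2-SVP, geometries and harmonic frequencies included; 298.15 K, an ideal gas at 1 atm; in this class one molecule passes through the saddle point; each barrier is taken from the reactant at its lowest located minimum. Three terms lead from the electronic barrier to the free energy of activation: zero-point energy, thermal enthalpy, and minus the temperature times the entropy, each as a change. The correction of +1.0 kcal/mol carries this step's electronic barrier, 3.9 kcal/mol, to the barrier in free energy, 4.9 kcal/mol. One molecule keeps its translation and nearly all its rotation: the entropy term alone comes to +1.6 kcal/mol. Over 192 counted steps of the class: a median correction of +1.6 kcal/mol, +1.0 kcal/mol to +2.4 kcal/mol for four in five; this step's correction lies at the lower end of that range. A margin of 0.8 kcal/mol around the electronic barrier plus 1.6 kcal/mol took in at least four in five of these steps: keep it for a further step. Checked on this step itself: 5.5 kcal/mol from the rule, 4.9 kcal/mol from the calculation, a distance of 0.6 kcal/mol, inside the margin.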